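Student: Which atoms react when this amine borane meets this carbonyl compound, and what can I say about the barrier of the step?

Tutor: Take the groups on the reacting atoms from the drawing, `[BH3-:3][NH3+:9].C[C:7](Cc1ccco1)=[O:6]>>[BH2:3][NH2:9].C[C@@H:7](Cc1ccco1)[OH:6]`. The step drawn here, read from left to right, is a transfer of two hydrogens from an amine borane to a carbonyl group. In the amine borane, B3 bears a formal negative charge and three hydrogens, one of them H3. N9 bears a formal positive charge and three hydrogens, one of them H9. In the other molecule, the carbonyl carbon C7 carries a methyl group and a methylene group, and that methylene group joins C7 to a furan ring at the ring carbon next to the ring oxygen. H3 passes from B3 to C7: B3-H3 breaks and H3-C7 forms. H9 passes from N9 to O6: H9-N9 breaks and H9-O6 forms. C7-O6 drops to a single bond, and O6 ends as a hydroxyl group. In the alcohol as drawn, C7 holds four different groups in one stated configuration. In the other product, B3 and N9 each carry two hydrogens and no formal charge.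

No structure was relaxed in a solvent model: each such model acts on the gas-phase geometries as they are; one level serves throughout, B3LYP-D3(BJ)/def2-SVP, and the energies are electronic; each barrier stands above the separated molecules. This step's barrier is 9.1 kcal/mol in a conductor-like polarizable continuum model of acetonitrile and 10.6 kcal/mol in the SMD (solvation model based on density) continuum model of acetonitrile; that makes a shift of +1.5 kcal/mol. Across the 292 steps counted in this class, the barrier shifts by a median of +1.4 kcal/mol, in eight of ten steps by +1.1 kcal/mol to +1.6 kcal/mol; this step, itself counted, lies within that span. Turning to a further step of this class, add 1.4 kcal/mol to its barrier in the conductor-like model of acetonitrile to estimate the one in the SMD model of acetonitrile, plus or minus 0.3 kcal/mol, the farthest that the span runs from its median; the margin is as wide as the shift scatters in the class and says nothing of a model's accuracy. With this step's own numbers the rule reads 9.1 kcal/mol plus 1.4 kcal/mol, or 10.5 kcal/mol, and the calculation in the SMD model of acetonitrile has 10.6 kcal/mol, and that leaves 0.1 kcal/mol, inside the margin; had nothing been added, 1.5 kcal/mol would lie between the two.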